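Look first at what sits on the reacting atoms. The nitrone `C/[CH:1]=[N+:2](/C)[O-:8]` has a methyl group and one hydrogen on C1, a methyl group on N2, and nothing on O8 beyond its bond to N2. C1 is double-bonded to N2, N2 bears the formal positive charge, and O8 bears the formal negative one. The alkyne `C[C:4]#[C:6]C1CCC1` has a methyl group on C4 and a cyclobutyl group on C6, with the triple bond between those two carbons. Both groups are attached through carbon. The reacting ends are C1 and O8 on one side, C4 and C6 on the other.

Two orientations are possible, and both products can be drawn straight away. Path 1 is `C/[CH:1]=[N+:2](/C)[O-:8].C[C:4]#[C:6]C1CCC1>>C[C@H:1]1[N:2](C)[O:8][C:6](C2CCC2)=[C:4]1C`: C1-C4 forms and O8-C6 forms, which gives `CC1=C(C2CCC2)ON(C)[C@@H]1C`, with the cyclobutyl group on the ring carbon bonded to oxygen. Path 2 is `C/[CH:1]=[N+:2](/C)[O-:8].C[C:4]#[C:6]C1CCC1>>C[C@H:1]1[N:2](C)[O:8][C:4](C)=[C:6]1C1CCC1`: C1-C6 forms and O8-C4 forms, which gives `C[C:4]1=[C:6](C2CCC2)[C@@H:1](C)[N:2](C)[O:8]1`, with the methyl group on the ring carbon bonded to oxygen. In both products C1, N2, O8, C4 and C6 make up a five-membered ring, C1-N2 drops to a single bond, C4-C6 drops to a double bond, and both formal charges are gone. The two products are isomers, and they differ only in which alkyne carbon went to which end of the nitrone.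

Which orientation should a chemist bet on from the drawing alone? The forecaster reasoned that two plain alkyl groups would leave little electronic difference between C4 and C6. It thought that the choice would come down to how much room each group needs. The forecaster judged that the carbon end of the nitrone would be the more occupied end with methyl groups on C1 and N2, and that the oxygen end would be open. The forecaster thought that the cyclobutyl group would take up more room than the methyl group and would run into the methyl group on C1 if C6 bonded to C1. The forecaster reasoned that path 1 would avoid this by setting C6 against O8. The forecaster expected that path 1 would have the lower barrier.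

The level is ωB97M-V/def2-TZVP//B3LYP-D3(BJ)/def2-SVP in the gas phase, the energies are given in electronic energy and a barrier is counted from the separated molecules, unless something else is named. Now the barrier of each path. The blind forecast that path 1 would have the lower barrier does not hold: the barrier in electronic energy above the separated molecules at ωB97M-V/def2-TZVP//B3LYP-D3(BJ)/def2-SVP in the gas phase on path 1, 16.2 kcal/mol, and that on path 2, 15.6 kcal/mol, are about the same. As a single gap, the barrier in electronic energy above the separated molecules at ωB97M-V/def2-TZVP//B3LYP-D3(BJ)/def2-SVP in the gas phase of path 2 and that of path 1 lie 0.6 kcal/mol apart, which counts as about the same. Path 2 and path 1 lie too close to name a winner.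

Next come the two saddle points side by side. On each path the reacting atoms form a ring of five atoms at the transition state. The bond orders are of Wiberg's kind, in the IAO basis and the charges are IAO charges, at B3LYP-D3(BJ)/def2-SVP. The transition state is early in both paths. Set beside each other, the two paths are about the same in the mean share of their change in bond order that the two forming bonds have made, the charge on C1, the charge on O8 and the synchronicity, all at the transition state.

The alkyne carbons are the atoms that trade places between the two paths, and they are worth a look. On path 1, C4 is the carbon meeting C1 and C6 the one meeting O8, and the calculation has -0.11 e on C4 at the transition state of path 1 beside 0.00 e on C6. On path 2 the roles swap, with C6 meeting C1 and C4 meeting O8, and the calculation has -0.13 e on C6 at the transition state of path 2 beside 0.01 e on C4.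

For the two isomeric products, the reaction energy in electronic energy between the separate, relaxed molecules of the two sides at ωB97M-V/def2-TZVP//B3LYP-D3(BJ)/def2-SVP in the gas phase on path 1, -48.0 kcal/mol, and that on path 2, -47.3 kcal/mol, are about the same. As a last check on the barriers, the barrier in electronic energy above the separated molecules at B3LYP-D3(BJ)/def2-SVP in the gas phase on path 1, 10.9 kcal/mol, and that on path 2, 10.8 kcal/mol, are about the same.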